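`C[C:9](=O)[O:6][C:3]1(C)N[CH:5]1C`

What happens in this step, and how high is its barrier? The bonds change in a ring of four atoms at the saddle point, C3, O6, C9 and C5, and the reaction as drawn is `C[C:9](=O)[O:6][C:3]1(C)N[CH:5]1C>>C[C:9](=O)[CH:5](C)N[C:3](C)=[O:6]`. A carbon-carbon bond forms, a carbon-carbon bond breaks, a carbon-oxygen bond breaks and a carbon-oxygen single bond becomes a double bond: this pattern the step shares with the other members of its class, steps that start from one molecule, all from two public data sets, all recomputed at one level. The class takes in which changing bonds share an atom and leaves out all else in a structure; in size the members go up to 10 non-hydrogen atoms.

The reactant is an aziridine: a three-membered ring of C3, C5 and a nitrogen that carries one hydrogen. C3 bears a methyl group and the oxygen O6, and C5 bears a methyl group and one hydrogen. O6 links C3 to C9, the carbonyl carbon of an acetyl group, whose own methyl group and carbonyl oxygen complete the ester. C5-C9 forms, a new bond between the ring carbon C5 and the acetyl carbon. C3-C5 breaks and opens the three-membered ring. C9-O6 breaks, which parts the acetyl carbon from O6. C3-O6 rises to a double bond. The product is new in two places: C5 now bears the acetyl group as a ketone, and C3 is the carbonyl carbon of an amide, with O6 as its oxygen.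

In this class one molecule passes through the saddle point; its barriers here are measured from the minimum at the reactant end of the path, at B3LYP-D3(BJ)/def2-SVP, gas phase, on that level's own geometries and harmonic frequencies. Vibrations keep half a quantum each even at absolute zero: the zero-point energy; its change on the way to the saddle point goes into the barrier. -2.4 kcal/mol: that is the correction of this step, whose barrier is 63.5 kcal/mol in electronic energy and 61.1 kcal/mol with zero-point energy. Over 101 counted steps of the class: a median correction of -3.2 kcal/mol, -4.4 kcal/mol to -2.2 kcal/mol for four in five; this step's correction lies inside that range. For a further step of the class: its electronic barrier less 3.2 kcal/mol, margin 1.2 kcal/mol: enough in at least four of five counted steps. What the median correction gives here, 60.3 kcal/mol, misses the computed 61.1 kcal/mol by 0.8 kcal/mol: inside the margin.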